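`CC[N+:9](=[CH2:4])[O-:8].CO/[CH:7]=[CH:1]/C>>CC[N:9]1[CH2:4][C@@H:1](C)[C@H:7](OC)[O:8]1`

`CC[N+:9](=[CH2:4])[O-:8].C/[CH:1]=[CH:7]/C>>CC[N:9]1[CH2:4][C@@H:1](C)[C@H:7](C)[O:8]1`

As drawn, from left to right, either reaction is a 1,3-dipolar cycloaddition of a nitrone to an alkene.

The two reactions differ at one place: C7 of the alkene carries a methoxy group in the methoxy member and a methyl group in the methyl member. The rest of the two drawings is the same. The nitrone common to both has a methylene carbon C4 joined by a double bond to N9, a nitrogen that bears an ethyl group and a positive formal charge; O8, bonded to N9, bears a negative formal charge. The partner is an open-chain alkene with the double bond C1-C7, its two substituents trans; C1 carries a methyl group in both members. Two bonds form: C4-C1 and O8-C7. C4-N9 drops to a single bond, and C1-C7 drops to a single bond. The varied group thus sits directly on a reacting atom: C7 is the carbon that receives O8, and its neighbour C1 receives C4. Each product is a neutral ring of five atoms, running N9, C4, C1, C7, O8 and back to N9, and it keeps all the substituents of its two partners. C1 and C7 are stereocentres in both products.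

Both members' barriers are counted from the separated molecules; one set of geometries, from the gas phase, serves both media; every barrier below is an electronic energy at B3LYP-D3(BJ)/def2-SVP; no lower barrier is named where the two lie within 1.0 kcal/mol. Where a member can go endo or exo, its exo transition state is the one taken; the endo paths are not compared here. Endo and exo go by the alkene's methyl group here, and not by the group that is varied. The barriers in the gas phase are 7.9 kcal/mol for the methoxy member and 11.3 kcal/mol for the methyl member; the gap is 3.4 kcal/mol, and the lower barrier is the methoxy member's. In a conductor-like polarizable continuum model of toluene, the methoxy member has a barrier of 9.8 kcal/mol and the methyl member one of 12.7 kcal/mol: the two lie 2.9 kcal/mol apart, and the methoxy member has the lower barrier. The barriers move by +1.9 kcal/mol for the methoxy member and by +1.4 kcal/mol for the methyl member between the gas phase and the conductor-like model of toluene; the gap between the two, counted as the methyl member's barrier less the methoxy member's, changes from +3.4 kcal/mol to +2.9 kcal/mol, by 0.5 kcal/mol. Over 348 counted pairs, made of 443 reactions of this class, the median size of a barrier's move is 1.7 kcal/mol, that of a gap's move 0.3 kcal/mol; 0.5 kcal/mol or less is the move of eight gaps in ten; the order that is called in the gas phase, in 252 pairs, stands in the conductor-like model of toluene in 236, is turned round in none and is too close to call in 16; this pair is one of those counted. When a further pair of the class is taken up, take the gap in the gas phase as the estimate of the gap in the conductor-like model of toluene, usually to within 0.5 kcal/mol; a barrier by itself moves by 1.7 kcal/mol in the median, at least twice as far as a gap (0.3 kcal/mol); how true the continuum model is lies outside these numbers. The gap of this pair moves by 0.5 kcal/mol, which lies within the 0.5 kcal/mol that covers eight cases of ten; the order of the two holds, with the methoxy member the lower in the gas phase as in the conductor-like model of toluene.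

How often such an estimate holds was counted on some computed cases of the class; for further cases it may hold less often.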